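`CC1(C)[CH:7]=[CH:1][CH:9]=[CH:4]1.C[C:8](c1ccccc1)=[S:3]`

The ring of atoms in which the bonds change runs through C7, C1, C9, C4, S3 and C8, in the reaction `CC1(C)[CH:7]=[CH:1][CH:9]=[CH:4]1.C[C:8](c1ccccc1)=[S:3]>>CC1(C)[C@@H:7]2[CH:1]=[CH:9][C@H:4]1[S:3][C@@:8]2(C)c1ccccc1`. The step drawn here, read from left to right, is a hetero-Diels-Alder reaction of a diene with a thiocarbonyl compound. The left side holds two molecules. One is `CC1(C)[CH:7]=[CH:1][CH:9]=[CH:4]1`, a cyclopentadiene: a five-membered carbon ring with the double bonds C7-C1 and C9-C4, linked by the single bond C1-C9. Each of the diene ends, C7 and C4, carries one hydrogen, and the ring carbon with two methyl groups is the neighbour of both. The other molecule is `C[C:8](=[S:3])c1ccccc1`, a thioketone, in which C8 carries a methyl group and a phenyl group and is double-bonded to S3. The right side holds one molecule, `CC1(C)[C@H:4]2[CH:9]=[CH:1][C@@H:7]1[C@:8](C)(c1ccccc1)[S:3]2`, a bridged bicycle. Two bonds form: C7-C8 joins carbon to carbon, and C4-S3 joins carbon to sulfur. Between the labelled atoms, no connection is gone. C7-C1 drops to a single bond, C9-C4 drops to a single bond and C8-S3 drops to a single bond, while C1-C9 rises to a double bond. C7 and C4 are the bridgeheads of the product: the carbon with the two methyl groups forms a one-atom bridge between them, C1 and C9 a two-atom bridge, and C8 and S3 a second two-atom bridge. C7, C4 and C8 are drawn as stereocentres, and C8 bears no hydrogen. The transition state is endo, with phenyl as the reference group. Each reaction energy is the difference between the separate, relaxed molecules of the two sides: what the product side has, less what the reactant side has; the level is B3LYP-D3(BJ)/def2-SVP in the gas phase, for geometries and harmonic frequencies too; throughout this class two molecules become one. The correction of this step is +3.3 kcal/mol: its reaction energy is -18.6 kcal/mol in electronic energy and -15.3 kcal/mol with zero-point energy. Joining two molecules into one turns part of their free motion into vibrations; each vibration holds zero-point energy even at absolute zero, and the product side carries more of that energy: the surplus is the correction. Over 30,156 computed steps of every class in which two molecules become one (up to 28 non-hydrogen atoms), the median correction is +4.5 kcal/mol, four in five from +3.4 kcal/mol to +5.6 kcal/mol; for a step whose class is not counted, that gives the rule by the count of molecules: electronic reaction energy plus 4.5 kcal/mol, margin 1.1 kcal/mol. That count is mostly of cycloadditions, though, and a whole class of any kind can lie outside its margin. In this class by itself 160 steps are counted: a median correction of +3.9 kcal/mol, with four in five from +3.1 kcal/mol to +4.7 kcal/mol; the step told here stands inside that range. The reaction energy with zero-point energy of a further step of this class is estimated as its electronic reaction energy plus 3.9 kcal/mol, the margin being 0.8 kcal/mol (how far that range reaches from its median: at least four in five of the counted steps stay within that margin); the margins told here describe the correction's spread, not the reaction energy's accuracy. For this step the count of molecules alone leads to -14.1 kcal/mol, the calculation to -15.3 kcal/mol: a gap of 1.2 kcal/mol, outside the count's margin of 1.1 kcal/mol. The class's rule on this step: -18.6 kcal/mol plus 3.9 kcal/mol gives -14.7 kcal/mol, which lies 0.6 kcal/mol from the computed -15.3 kcal/mol, inside the class's margin of 0.8 kcal/mol; here the class's rule comes nearer.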